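At the reactant end of the path stand two separate molecules, and the labels on their atoms carry the account that comes. The azide is `C[N:8]=[N+:4]=[N-:5]`: a methyl group is bonded to N8, N8 is joined to N4, and N4 is joined to the terminal N5. As drawn, N4 carries a formal positive charge and N5 a formal negative one. The alkyne is `Clc1ccc([C:2]#[CH:9])cc1`: C2 bears the chlorophenyl ring and is triply bonded to C9, which bears the one hydrogen. The step as a whole is drawn as `C[N:8]=[N+:4]=[N-:5].Clc1ccc([C:2]#[CH:9])cc1>>C[n:8]1[n:4][n:5][cH:9][c:2]1-c1ccc(Cl)cc1`. The step drawn here, read from left to right, is a 1,3-dipolar cycloaddition of an azide to an alkyne.

The product `C[n:8]1[n:4][n:5][cH:9][c:2]1-c1ccc(Cl)cc1` holds a five-membered ring that runs N8, N4, N5, C9, C2 and back to N8, with the methyl group still on N8 and the chlorophenyl ring still on C2. Two bonds form: N8-C2 joins the methyl-bearing nitrogen to the aryl-bearing alkyne carbon, and N5-C9 joins the terminal nitrogen to the carbon that bears hydrogen. Each of N8-N4, N4-N5 and C2-C9 stands as a ring bond in the product. What the drawing leaves open is the course of the path between these two ends, and only the calculation can speak to that.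

For what follows, here the level is B3LYP-D3(BJ)/def2-SVP in the gas phase, energies are told in electronic energy and a barrier is measured from the complex of the two partners, save where something else is named. The bond orders are of Wiberg's kind, in the IAO basis. The pairs to watch are N8 with C2 and N5 with C9. In the calculation, 2% of the way along the stretch of the path in which the bonds change, the electronic energy at B3LYP-D3(BJ)/def2-SVP in the gas phase lies 13.0 kcal/mol above the complex of the two partners; N8-C2 measures 2.49 Å (bond order 0.07), N5-C9 measures 2.47 Å (0.08).

Where on the path does the transition state lie? The transition state is reached at 29% of the stretch of the path in which the bonds change. How far have the forming bonds N8-C2 and N5-C9 come at that point? Early or late is judged here by the bond orders: on average the two forming bonds have come 22% of their way at the transition state (early under 40%, late over 60%), which makes it early; the place on the way, in per cent of the stretch, is a second measure. How high does the transition state stand? The calculation arrives at a barrier of 19.5 kcal/mol at B3LYP-D3(BJ)/def2-SVP in the gas phase, in electronic energy, above the complex of the two partners. Beside it stands a barrier of 23.5 kcal/mol at ωB97M-V/def2-TZVP//B3LYP-D3(BJ)/def2-SVP in the gas phase, in electronic energy, above the complex of the two partners. The path has a single stage.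

The atoms to read once more are N8 and C2, then N5 and C9. Along the computed path, 75% of the way along the stretch of the path in which the bonds change, the electronic energy at B3LYP-D3(BJ)/def2-SVP in the gas phase lies 21.1 kcal/mol below the complex of the two partners; N8-C2 measures 1.78 Å (bond order 0.85), N5-C9 measures 1.55 Å (1.06). The point at 75% of that stretch is not the path's end: its energy stands 46.6 kcal/mol above the minimum at the product end of the path. The step as a whole carries a -67.7 kcal/mol reaction energy at B3LYP-D3(BJ)/def2-SVP in the gas phase, in electronic energy, between the minima at the two ends of the path.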